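I start with what is drawn. The reactant is `CC(C)(C)/[CH:7]=[CH:8]\[CH2:9][O:6][CH:3]=[CH2:5]`. An oxygen, O6, sits between a vinyl group and an allyl group. On the vinyl side I read C5, a terminal methylene, then C3, then O6. On the allyl side I read C9, a methylene on the oxygen, then C8, then C7. C7 carries the tert-butyl group, and the double bond between C7 and C8 is drawn cis. That is everything next to the reacting atoms.

Now the product, `CC(C)(C)[C@H:7]([CH2:5][CH:3]=[O:6])[CH:8]=[CH2:9]`. I compare the two drawings atom by atom. C5-C7 forms. O6-C9 breaks. C3-O6 rises to a double bond, which gives the aldehyde. C9-C8 rises to a double bond, which gives the new vinyl group. C5-C3 drops to a single bond. C8-C7 drops to a single bond. The reacting atoms close a ring of six atoms at the transition state. I commit to that.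

Where is the fork? Both paths change the same bonds and end at the same product. They differ in the shape of the ring of six, and they go by its names: chair and boat.

What would one say from the structures alone? The forecaster reasoned that the chair normally has the advantage, since the boat should carry an eclipsing cost of its own. It thought that the cis tert-butyl group would take an unfavourable pseudoaxial place in the chair, and that this would eat into the advantage. The forecaster expected that the chair would still have the lower barrier, though with a gap made slim by that group.

I need a convention before any energy: what follows is electronic energy at ωB97M-V/def2-TZVP on geometries from B3LYP-D3(BJ)/def2-SVP in the gas phase wherever nothing else is named, with each barrier counted from the reactant at its lowest located minimum. On which fold comes out below: the blind forecast that the chair path would have the lower barrier holds: the barrier in electronic energy above the reactant at its lowest located minimum at ωB97M-V/def2-TZVP//B3LYP-D3(BJ)/def2-SVP in the gas phase on the chair path, 35.0 kcal/mol, is lower than that on the boat path, 40.1 kcal/mol. As for the size of the separation, the blind forecast of 2.0 kcal/mol for the gap by which the chair path would lie below the other, both barriers taken in electronic energy above the reactant at its lowest located minimum at ωB97M-V/def2-TZVP//B3LYP-D3(BJ)/def2-SVP in the gas phase, came out 3.1 kcal/mol too small.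

I go on to each saddle point by itself. The optimised chair structure has lengths of 2.42 Å for C5-C7 and 1.94 Å for O6-C9 at the chair transition state. For the boat I find lengths of 2.51 Å for C5-C7 and 2.00 Å for O6-C9 at the boat transition state. I fix one more term before I speak of progress: by bond order is meant the Wiberg bond order in the IAO basis, at B3LYP-D3(BJ)/def2-SVP. In the chair, at the chair transition state, C5-C7 is less advanced than O6-C9. In the boat, at the boat transition state, C5-C7 is less advanced than O6-C9. Side by side, the two paths are about the same in the share of its change in bond order that C5-C7 has made and the share of its change in bond order that O6-C9 has made, all at the transition state. On the place along the path, the transition state is central in both paths.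

Now the verdict from the common zero. In the calculation, the barrier in electronic energy above the reactant at its lowest located minimum at ωB97M-V/def2-TZVP//B3LYP-D3(BJ)/def2-SVP in the gas phase of the chair path lies 5.1 kcal/mol below that of the boat path. I write it down: the chair path is favoured over the boat path, of the paths computed.

The products are one and the same molecule, and the reaction energy in electronic energy between the separate, relaxed molecules of the two sides at ωB97M-V/def2-TZVP//B3LYP-D3(BJ)/def2-SVP in the gas phase on the boat path, -18.2 kcal/mol, and that on the chair path, -18.2 kcal/mol, are about the same.

That leaves the geometry of the two saddle points. Computed for the breaking bond, O6-C9 at the chair transition state, 1.94 Å, is shorter than that bond at the boat transition state, 2.00 Å. And the forming bond, how does its length go with the barrier?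

In this pair the lower barrier in electronic energy above the reactant at its lowest located minimum at ωB97M-V/def2-TZVP//B3LYP-D3(BJ)/def2-SVP in the gas phase goes with the shorter C5-C7 distance at the transition state.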